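`O=[c:2]1[o:4][n:6][c:5](-[c:7]2ccc(Cl)o2)[o:9]1`

What has to be made and what has to be broken among C7-N6, C7-C5, N6-O4 and C2-O9 in `O=[c:2]1[o:4][n:6][c:5](-[c:7]2ccc(Cl)o2)[o:9]1>>O=[C:2]=[O:4].Clc1cc[c:7]([N:6]=[C:5]=[O:9])o1`?

The step drawn here, read from left to right, is a loss of carbon dioxide from a dioxazolone to an isocyanate (the Lossen type).

What stands on the left? The reactant `O=[c:2]1[o:4][n:6][c:5](-[c:7]2ccc(Cl)o2)[o:9]1` is one molecule, built on a five-membered ring of C2, O4, N6, C5 and O9. C2 carries a doubly bonded oxygen outside the ring. C5 carries a furan ring, attached through its carbon C7. The oxygen of the furan stands next to C7, and a chlorine sits on the furan's other carbon next to that oxygen.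

What stands on the right? There are two molecules. One is carbon dioxide, `O=[C:2]=[O:4]`, with C2 at its centre and O4 as one of its oxygens. The other is the isocyanate `[O:9]=[C:5]=[N:6][c:7]1ccc(Cl)o1`, in which the chlorofuran carbon C7 carries the chain of N6, C5 and O9.

Which bond is new? One bond forms: C7-N6, which joins the furan carbon to the nitrogen.

Which bonds are gone? Three bonds break. C7-C5 breaks, and C5 loses the furan. N6-O4 breaks and C2-O9 breaks, which opens the five-membered ring at two places and releases C2 with O4.

What becomes of the remaining ring bonds? O4-C2 rises to a double bond in the carbon dioxide. C5-O9 rises to a double bond in the isocyanate.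

In this class one molecule becomes two; geometries, harmonic frequencies and energies are all computed at B3LYP-D3(BJ)/def2-SVP in the gas phase; each reaction energy is the difference between the separate, relaxed molecules of the two sides: what the product side has, less what the reactant side has; each species counts as an ideal gas at 1 atm, 298.15 K.

This step has an electronic reaction energy of -43.2 kcal/mol; in free energy it stands at -57.2 kcal/mol: a correction of -14.0 kcal/mol.

The entropy term alone comes to -12.6 kcal/mol: two molecules move and turn freely where one did, and what was vibration is now free motion; the rest of the correction, -1.4 kcal/mol, is zero-point energy and thermal enthalpy.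

Over 8,144 computed steps of every class in which one molecule becomes two (up to 24 non-hydrogen atoms), the correction has a median of -15.1 kcal/mol, and four in five lie between -17.1 kcal/mol and -13.3 kcal/mol; without a class to go by, the estimate is the electronic reaction energy less 15.1 kcal/mol, give or take 2.0 kcal/mol. That margin comes from the steps counted, most of which lose a small molecule, and does not hold for every class: many steps that split a molecule take off about 18 kcal/mol.

Set apart as this class, 256 counted steps show a median correction of -14.1 kcal/mol, with -14.6 kcal/mol to -13.7 kcal/mol for four in five; the step told here stands inside that range.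

For a further step of the class: take 14.1 kcal/mol off its electronic reaction energy to obtain the one in free energy; margin 0.5 kcal/mol, that range's farthest reach from its median; neither margin says how accurate a reaction energy is at this level: each measures the spread of the correction.

For this step the coarser estimate is -58.3 kcal/mol, the computed value -57.2 kcal/mol: 1.1 kcal/mol away, inside the coarser rule's margin of 2.0 kcal/mol.

With the class known, -43.2 kcal/mol less 14.1 kcal/mol comes to -57.3 kcal/mol, which leaves 0.1 kcal/mol to the computed -57.2 kcal/mol, inside the class's margin of 0.5 kcal/mol; of the two the class's rule lands nearer.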